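I read the groups off the drawing: `COC(=O)[C:9](C)=[N+:8]=[N-:2].COC(=O)OC[C:1]#[CH:4]>>COC(=O)OC[C:1]1=[CH:4][N:2]=[N:8][C@@:9]1(C)C(=O)OC`. C9 carries a methyl group and an ester group. It is also bonded to N8. N2 is the terminal nitrogen and bears no substituent. C1 carries a methylene group, and that methylene leads through oxygen to a carbonate group. C4 carries only a hydrogen. The step drawn here, read from left to right, is a 1,3-dipolar cycloaddition of a diazo compound to an alkyne. Partner A is `COC(=O)[C:9](C)=[N+:8]=[N-:2]`, which bears N2, N8 and C9, and partner B is `[CH:4]#[C:1]COC(=O)OC`, which bears C1 and C4.

Now I commit to the bookkeeping. Two bonds form: C9-C1 and N2-C4. C9-N8 drops to a single bond. C1-C4 drops to a double bond. The product ring has five atoms: C9, C1, C4, N2 and N8.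

What could be foreseen from these structures alone? The forecaster reasoned that the ester group on C9 would pull electron density out of the diazo unit. Neither partner should be strongly activated. The linear triple bond would have to distort. The forecaster expected a slow step, with a free-energy barrier counted from the complex of the two partners. The forecaster thought C9 would be the softer and more nucleophilic end of the diazo unit. It reasoned that C1 would be the more electrophilic alkyne carbon. It reasoned that N2 would be the less nucleophilic end. The forecaster concluded that C9-C1 would be further along than N2-C4 at the transition state. It guessed a value for each forming bond, with N2-C4 the longer of the two.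

Now I go to the saddle point. The calculation locates it with a single imaginary frequency of 456i cm-1. The optimised structure has C9-C1 at 2.29 Å and N2-C4 at 2.18 Å at the transition state. The forecast of 2.15 Å for C9-C1 turned out 0.14 Å too short, which counts as a hit. The forecast of 2.45 Å for N2-C4 turned out 0.27 Å too long. For scale, I set beside these C9-C1 measuring 1.51 Å at the product end of the path and N2-C4 measuring 1.42 Å.

Distances alone leave me short of a measure for the bonds themselves. By bond order is meant the Wiberg bond order in the IAO basis, by charge the IAO charge, at B3LYP-D3(BJ)/def2-SVP. The saddle point has C9-C1 with a bond order of 0.27 at the transition state and N2-C4 with a bond order of 0.32. C9-C1 has made 28% of its change in bond order, and N2-C4 has made 28% of its change in bond order. The blind forecast that C9-C1 would be further along than N2-C4 at the transition state does not hold: N2-C4 and C9-C1 are about equally far along at the transition state. In the old multiple bonds I find C9-N8 with a bond order of 1.25 at the transition state, C1-C4 with a bond order of 2.52 and N8-N2 with a bond order of 2.28.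

How does the path run? Along the path the bonds change in one stage, and along the path C9-C1 and N2-C4 change together. Where does the saddle point lie between the two ends? The saddle point is early.

Which partner gives electrons? Partner A has given up 0.08 e of charge at the transition state, and partner B has taken up 0.08 e of charge at the transition state.

Now I turn to the height. What follows is free energy (harmonic, 1 atm) at ωB97M-V/def2-TZVP on geometries from B3LYP-D3(BJ)/def2-SVP in the gas phase, with each barrier counted from the complex of the two partners, wherever nothing else is named. For this step the calculation gives a barrier that comes to 25.1 kcal/mol in free energy (harmonic, 1 atm) above the complex of the two partners at ωB97M-V/def2-TZVP//B3LYP-D3(BJ)/def2-SVP in the gas phase. The blind forecast of 27.0 kcal/mol for the barrier in free energy (harmonic, 1 atm) above the complex of the two partners at ωB97M-V/def2-TZVP//B3LYP-D3(BJ)/def2-SVP in the gas phase turned out 1.9 kcal/mol too high, which counts as a hit.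

What does it cost to bend each partner into shape? The electronic distortion energy of partner A at B3LYP-D3(BJ)/def2-SVP in the gas phase, 19.7 kcal/mol, is larger than that of partner B, 11.1 kcal/mol. On the other side stands an electronic interaction energy of -21.4 kcal/mol between the two distorted partners at the transition state at B3LYP-D3(BJ)/def2-SVP in the gas phase.

Where does the step end? My last entry is a reaction energy that comes to -37.6 kcal/mol in free energy (harmonic, 1 atm) between the minima at the two ends of the path at ωB97M-V/def2-TZVP//B3LYP-D3(BJ)/def2-SVP in the gas phase.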